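Notes to self on this step, straight from the drawing. The step as drawn: `[CH2:10]=[CH:5][O-:7].CC(C)/[CH:4]=[CH:1]/[C:3](C)=[O:9]>>CC(C)[C@H:4]([CH2:10][CH:5]=[O:7])/[CH:1]=[C:3](\C)[O-:9]`.

On the left, C10 is a methylene end, double-bonded to C5, and C5 also carries O7, which bears the formal negative charge. In the other partner, C4 carries an isopropyl group and is double-bonded to C1; C1 is bonded to C3, and C3 holds a methyl group and the carbonyl oxygen O9. On the right, C10 is bonded to C4, C5 is an aldehyde carbon with O7 as its oxygen, and the formal negative charge stands on O9. C4 there has four different groups: a hydrogen, the isopropyl group, the chain through C10 and the chain through C1, and the drawing gives it a defined configuration. The isopropyl group and the methyl group on C3 are drawn unchanged on both sides.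

So C10-C4 is the new bond. C10-C5 drops to a single bond and C5-O7 rises to a double bond. On the other side, C4-C1 drops to a single bond, C1-C3 rises to a double bond and C3-O9 drops to a single bond.

The step drawn here, read from left to right, is a Michael addition of an enolate or phenolate through carbon.

Conventions for these notes: barriers are counted from the complex of the two partners; unless something else is named they are given in electronic energy, in a conductor-like polarizable continuum model of dimethyl sulfoxide, at B3LYP-D3(BJ)/ma-def2-SVP (with p functions on hydrogen); the geometries were optimised in that medium too. Also, bond orders are Wiberg bond orders in the IAO basis and charges are IAO charges. The path has a single stage.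

Look at C10 and C4: at 4% of the stretch of the path in which the bonds change the electronic energy at B3LYP-D3(BJ)/ma-def2-SVP (with p functions on hydrogen) in a conductor-like polarizable continuum model of dimethyl sulfoxide is 2.1 kcal/mol above the complex of the two partners, with C10-C4 at 2.85 Å (bond order 0.06).

Where does the transition state lie? The transition state comes at 54% of the stretch of the path in which the bonds change.

Going by the bonds, is it early or late? Judged by how far the bond changes have come, the transition state is early.

How high does it stand? The calculation finds a 6.8 kcal/mol barrier in electronic energy above the complex of the two partners at B3LYP-D3(BJ)/ma-def2-SVP (with p functions on hydrogen) in a conductor-like polarizable continuum model of dimethyl sulfoxide. Beside it stands a 12.5 kcal/mol barrier in electronic energy above the complex of the two partners at ωB97M-V/def2-TZVP//B3LYP-D3(BJ)/ma-def2-SVP (with p functions on hydrogen) in a conductor-like polarizable continuum model of dimethyl sulfoxide.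

Where on the stretch does C10-C4 reach the midpoint of its change? C10-C4 reaches half of its change at 60% of the stretch of the path in which the bonds change.

Then C10-C4 once more: at 74% of the stretch of the path in which the bonds change the electronic energy at B3LYP-D3(BJ)/ma-def2-SVP (with p functions on hydrogen) in a conductor-like polarizable continuum model of dimethyl sulfoxide is 3.0 kcal/mol above the complex of the two partners, with C10-C4 at 1.88 Å (bond order 0.72).

At 74% of that stretch the path is not yet at its end: the energy there lies 11.1 kcal/mol above the minimum at the product end of the path. The calculation gives a reaction energy of -8.1 kcal/mol in electronic energy between the minima at the two ends of the path at B3LYP-D3(BJ)/ma-def2-SVP (with p functions on hydrogen) in a conductor-like polarizable continuum model of dimethyl sulfoxide.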